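Student: How close can somebody come to the barrier and to the shape of the transition state of this addition when only the drawn structures are at hand?

Begin with what the forecaster could see. It had the drawn structures, the list of bonds that change, the level, the medium and the questions asked. It had no energy, no length and no bond order from the calculation.

The whole reaction is `[CH2:6]=[O+:4][O-:3].CC(=O)/[CH:7]=[CH:5]/[N:1](C)C>>CC(=O)[C@@H:7]1[O:3][O:4][CH2:6][C@H:5]1[N:1](C)C`, and partner A is `[CH2:6]=[O+:4][O-:3]`, which bears O3, O4 and C6, and partner B is `CC(=O)/[CH:7]=[CH:5]/[N:1](C)C`, which bears N1, C5 and C7. As drawn, partner A is a chain of three atoms, C6, O4 and O3, with a formal positive charge on O4 and a formal negative charge on O3. In partner B the dimethylamino group stands on C5 and the acetyl group on C7. C6-C5 forms and O3-C7 forms, so a five-membered ring with two neighbouring oxygen atoms closes.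

Now the reasoning from the structures alone. The forecaster reasoned that O3 is the nucleophilic end of partner A and that C6 is its electrophilic end. It thought that the amino group pushes electron density through C5 into C7, so that C5 would be the poorer carbon and C7 the richer one. To the forecaster, both new bonds therefore joined atoms of like polarity. It reasoned that neither bond would get a head start from charge attraction, so the two should form in a fairly balanced way. The carbon-carbon contact was expected to be slightly the longer of the two, since oxygen should approach more tightly. The forecaster argued that the mismatch should push the barrier above what such a dipole normally needs with an alkene. It also expected the cost of bringing two molecules together to add to the free energy, and it guessed a moderate value. The forecaster judged the dipole very reactive, so the saddle point should come early, with both forming bonds still long.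

Then the calculation, beginning with geometry at the endo saddle point, where the acetyl carbonyl group is s-cis to the reacting double bond beside it. The optimised structure has C6-C5 measuring 2.18 Å at the transition state. On that carbon-carbon distance, the forecast of 2.25 Å for C6-C5 was 0.07 Å too long, which counts as a hit. The other contact appears with O3-C7 measuring 2.26 Å. The forecast of 2.10 Å for O3-C7 was 0.16 Å too short. The guess that the carbon-carbon contact would be the longer of the two did not hold.

How far have the two bonds come? A word on terms: by bond order is meant the Wiberg bond order in the IAO basis, by charge the IAO charge, at B3LYP-D3(BJ)/def2-SVP. In these terms C6-C5 stands at 36% of its change in bond order at the transition state, and O3-C7 stands at 24% of its change in bond order. As for the position of the saddle point along the path, the blind forecast that the transition state would be early holds: this is an early transition state.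

What remains is the height. The convention comes once: what follows is free energy (harmonic, 1 M) at ωB97M-V/def2-TZVP on geometries from B3LYP-D3(BJ)/def2-SVP in the gas phase wherever nothing else is named, with each barrier counted from the separated molecules. The climb comes out as a 15.2 kcal/mol barrier in free energy (harmonic, 1 M) above the separated molecules at ωB97M-V/def2-TZVP//B3LYP-D3(BJ)/def2-SVP in the gas phase. Set against this number, the blind forecast of 16.0 kcal/mol for the barrier in free energy (harmonic, 1 M) above the separated molecules at ωB97M-V/def2-TZVP//B3LYP-D3(BJ)/def2-SVP in the gas phase was 0.8 kcal/mol too high, which counts as a hit.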